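The bonds to be made and broken are read from `CC(C)(C)[C:8](=[CH2:2])[CH-:5][N+:1](C)=[CH2:4]>>CC(C)(C)[C:8]1=[CH:5][N:1](C)[CH2:4][CH2:2]1`: no bonded pair of the left side stands apart on the right, and C4-C2 is the one new bond. As drawn, from left to right, this step is a 1,5-electrocyclisation of a C-vinyl azomethine ylide. The reactant is an open chain that carries a formal positive charge on N1 and a formal negative charge on C5. C5 bears one hydrogen and links N1 to C8. N1 carries a methyl group and is double-bonded to C4, a methylene end. C8 carries a tert-butyl group and is double-bonded to C2, the other methylene end. The product is an uncharged molecule with a five-membered ring. Going round that ring, the atoms are N1, C4, C2, C8 and C5. N1-C4 drops to a single bond, C8-C2 drops to a single bond, and C5-C8 rises to a double bond. N1 now has three single bonds, to the methyl group, C4 and C5, and neither N1 nor C5 bears a formal charge. C4 and C2 stand as neighbouring methylene groups in the ring, and the tert-butyl group is attached to a ring carbon of the new double bond. The geometries come from B3LYP-D3(BJ)/def2-SVP and stay the same at both levels; by reaction energy is meant the difference between the reactant and the product, each at its lowest located minimum; electronic energies in the gas phase are used throughout. The reaction energy of this step is -41.7 kcal/mol at B3LYP-D3(BJ)/def2-SVP, -38.5 kcal/mol at B3LYP-D3(BJ)/def2-TZVP: a shift of +3.2 kcal/mol. In this class, with 124 steps counted, the shift has a median of +2.9 kcal/mol, eight of ten from +2.3 kcal/mol to +3.9 kcal/mol; this step is among those counted and lies inside that span. Given a further step of the class, add 2.9 kcal/mol to its reaction energy at B3LYP-D3(BJ)/def2-SVP to estimate the one at B3LYP-D3(BJ)/def2-TZVP, usually to within 1.0 kcal/mol (how far the span above reaches from its median); what the margin covers is the shift's spread among the counted steps, not the error of either level. Applied to this step, the rule turns -41.7 kcal/mol into -38.8 kcal/mol (plus 2.9 kcal/mol); the value computed at B3LYP-D3(BJ)/def2-TZVP is -38.5 kcal/mol; the difference, 0.3 kcal/mol, is inside the margin.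

How often such an estimate holds was counted on some computed cases of the class; for further cases it may hold less often.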